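In the reactant `C[C:7](=[O:1])[SiH:6](C)C`, the carbonyl carbon C7 carries a methyl group and is bonded to the silicon atom Si6, while O1 is double-bonded to C7. Si6 carries two methyl groups and one hydrogen. The step as drawn is `C[C:7](=[O:1])[SiH:6](C)C>>C[C:7][O:1][SiH:6](C)C`. The step drawn here, read from left to right, is a 1,2-shift of silicon from carbon to oxygen in an acylsilane. Reading the two sides of the drawing, Si6-O1 forms, Si6-C7 breaks and C7-O1 drops to a single bond. In the product, C7 is bonded to its methyl group and to O1 alone, and O1 joins C7 to Si6, which keeps its two methyl groups and its hydrogen.

The saddle point and the minima on both sides were optimised at B3LYP-D3(BJ)/def2-SVP in gas phase. Every other level named below is a single point on those geometries. How high is the barrier of this step? How far does the number differ from level to level? What does the reaction energy come to at each of them? The level here is B3LYP-D3(BJ)/def2-SVP in the gas phase and the kind of energy electronic energy, save where another is named; a barrier is measured from the reactant at its lowest located minimum.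

Each single-point level can be set against the geometry's own level. Taking the levels by basis set, from B3LYP-D3(BJ)/def2-SVP to B3LYP/6-31G(d)//B3LYP-D3(BJ)/def2-SVP the barrier, counted from the reactant at its lowest located minimum, falls by 2.3 kcal/mol; both barriers are in electronic energy in the gas phase. The next level uses the basis set of the geometry's own level. From B3LYP-D3(BJ)/def2-SVP to ωB97X-D/def2-SVP//B3LYP-D3(BJ)/def2-SVP the barrier, counted from the reactant at its lowest located minimum, moves by 0.0 kcal/mol, which counts as about the same; both barriers are in electronic energy in the gas phase. The three remaining levels share one basis set. For the first of these, from B3LYP-D3(BJ)/def2-SVP to PBE0-D3(BJ)/def2-TZVP//B3LYP-D3(BJ)/def2-SVP the barrier, counted from the reactant at its lowest located minimum, falls by 4.0 kcal/mol; both barriers are in electronic energy in the gas phase. For the second, from B3LYP-D3(BJ)/def2-SVP to M06-2X/def2-TZVP//B3LYP-D3(BJ)/def2-SVP the barrier, counted from the reactant at its lowest located minimum, falls by 6.3 kcal/mol; both barriers are in electronic energy in the gas phase. For the third, from B3LYP-D3(BJ)/def2-SVP to ωB97M-V/def2-TZVP//B3LYP-D3(BJ)/def2-SVP the barrier, counted from the reactant at its lowest located minimum, falls by 6.7 kcal/mol; both barriers are in electronic energy in the gas phase.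

What are the barriers themselves? In the calculation, the step has a 35.6 kcal/mol barrier at B3LYP-D3(BJ)/def2-SVP in the gas phase, in electronic energy, above the reactant at its lowest located minimum. The other levels come in the same order as before. Next stands a 33.3 kcal/mol barrier at B3LYP/6-31G(d)//B3LYP-D3(BJ)/def2-SVP in the gas phase, in electronic energy, above the reactant at its lowest located minimum. Then comes a 35.6 kcal/mol barrier at ωB97X-D/def2-SVP//B3LYP-D3(BJ)/def2-SVP in the gas phase, in electronic energy, above the reactant at its lowest located minimum. Of the three levels that share a basis set, the first gives a 31.6 kcal/mol barrier at PBE0-D3(BJ)/def2-TZVP//B3LYP-D3(BJ)/def2-SVP in the gas phase, in electronic energy, above the reactant at its lowest located minimum. The second gives a 29.3 kcal/mol barrier at M06-2X/def2-TZVP//B3LYP-D3(BJ)/def2-SVP in the gas phase, in electronic energy, above the reactant at its lowest located minimum. The third gives a 28.9 kcal/mol barrier at ωB97M-V/def2-TZVP//B3LYP-D3(BJ)/def2-SVP in the gas phase, in electronic energy, above the reactant at its lowest located minimum.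

The product end of the path remains, taken in the same order of levels. The calculation assigns the step a reaction energy of 30.6 kcal/mol at B3LYP-D3(BJ)/def2-SVP in the gas phase, in electronic energy, between the reactant and the product, each at its lowest located minimum. Next stands a reaction energy of 29.4 kcal/mol at B3LYP/6-31G(d)//B3LYP-D3(BJ)/def2-SVP in the gas phase, in electronic energy, between the reactant and the product, each at its lowest located minimum. Then comes a reaction energy of 31.5 kcal/mol at ωB97X-D/def2-SVP//B3LYP-D3(BJ)/def2-SVP in the gas phase, in electronic energy, between the reactant and the product, each at its lowest located minimum. Of the three levels that share a basis set, the first gives a reaction energy of 29.4 kcal/mol at PBE0-D3(BJ)/def2-TZVP//B3LYP-D3(BJ)/def2-SVP in the gas phase, in electronic energy, between the reactant and the product, each at its lowest located minimum. The second gives a reaction energy of 24.0 kcal/mol at M06-2X/def2-TZVP//B3LYP-D3(BJ)/def2-SVP in the gas phase, in electronic energy, between the reactant and the product, each at its lowest located minimum. The third gives a reaction energy of 24.5 kcal/mol at ωB97M-V/def2-TZVP//B3LYP-D3(BJ)/def2-SVP in the gas phase, in electronic energy, between the reactant and the product, each at its lowest located minimum.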